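`Clc1ccc([N:6]=[N+:9]=[N-:8])cc1.COC[CH:3]=[CH2:4]`

Five atoms carry all the change at the saddle point: N6, N9 and N8 of the azide and C3 and C4 of the alkene, set in a ring of reacting atoms. The partners are the aryl azide `[N-:8]=[N+:9]=[N:6]c1ccc(Cl)cc1` and the allyl methyl ether `[CH2:4]=[CH:3]COC`. N6 is the nitrogen bonded to the chlorophenyl ring, N9 the middle nitrogen with the formal positive charge, and N8 the end nitrogen with the formal negative charge. C3 is the alkene carbon that bears the methoxymethyl group, and C4 is the unsubstituted methylene end.

The product `COC[C@H:3]1[CH2:4][N:6](c2ccc(Cl)cc2)[N:9]=[N:8]1` shows what must happen. N6-C4 forms and N8-C3 forms, so the aryl nitrogen ends up next to the ring methylene and the methoxymethyl group sits on the carbon bonded to N8. C4-C3 drops to a single bond, and N6-N9 drops to a single bond as well. The formal charges of the azide are gone in the product.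

The saddle point and the minima on both sides were optimised at B3LYP-D3(BJ)/def2-SVP, and every other level named below is a single point on those structures. How high is the climb from the two free molecules, and how different is the number when a different level is asked? What does each level say about the energy set free by the ring closure?

A convention comes before any number: unless something else is named, an energy here is an electronic energy at B3LYP-D3(BJ)/def2-SVP in the gas phase, and a barrier is counted from the separated molecules. For the climb itself, keeping the structures of the saddle point and of the minima on both sides as B3LYP-D3(BJ)/def2-SVP gave them, the barrier in electronic energy above the separated molecules in the gas phase is 13.9 kcal/mol at B3LYP-D3(BJ)/def2-SVP, 17.1 kcal/mol at B3LYP-D3(BJ)/def2-TZVP, 14.1 kcal/mol at PBE0-D3(BJ)/def2-SVP, 16.6 kcal/mol at PBE0-D3(BJ)/def2-TZVP and 19.9 kcal/mol at ωB97M-V/def2-TZVP.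

Now the reaction energies, level by level. The geometry's own level gives a -31.2 kcal/mol reaction energy in electronic energy between the separate, relaxed molecules of the two sides at B3LYP-D3(BJ)/def2-SVP in the gas phase. Next comes a -23.9 kcal/mol reaction energy in electronic energy between the separate, relaxed molecules of the two sides at B3LYP-D3(BJ)/def2-TZVP//B3LYP-D3(BJ)/def2-SVP in the gas phase. Then there is a -38.9 kcal/mol reaction energy in electronic energy between the separate, relaxed molecules of the two sides at PBE0-D3(BJ)/def2-SVP//B3LYP-D3(BJ)/def2-SVP in the gas phase. After that stands a -33.2 kcal/mol reaction energy in electronic energy between the separate, relaxed molecules of the two sides at PBE0-D3(BJ)/def2-TZVP//B3LYP-D3(BJ)/def2-SVP in the gas phase. The list closes with a -32.6 kcal/mol reaction energy in electronic energy between the separate, relaxed molecules of the two sides at ωB97M-V/def2-TZVP//B3LYP-D3(BJ)/def2-SVP in the gas phase.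

That leaves the shifts of the barrier against the geometry's own level, in the same order. In electronic energy in the gas phase, the change from B3LYP-D3(BJ)/def2-SVP to B3LYP-D3(BJ)/def2-TZVP//B3LYP-D3(BJ)/def2-SVP raises the barrier, counted from the separated molecules, by 3.2 kcal/mol. In electronic energy in the gas phase, the change from B3LYP-D3(BJ)/def2-SVP to PBE0-D3(BJ)/def2-SVP//B3LYP-D3(BJ)/def2-SVP moves the barrier, counted from the separated molecules, by 0.2 kcal/mol, which counts as about the same. In electronic energy in the gas phase, the change from B3LYP-D3(BJ)/def2-SVP to PBE0-D3(BJ)/def2-TZVP//B3LYP-D3(BJ)/def2-SVP raises the barrier, counted from the separated molecules, by 2.7 kcal/mol. In electronic energy in the gas phase, the change from B3LYP-D3(BJ)/def2-SVP to ωB97M-V/def2-TZVP//B3LYP-D3(BJ)/def2-SVP raises the barrier, counted from the separated molecules, by 6.0 kcal/mol.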